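Notes to self on the azide plus ynone cycloaddition. What the forecaster could see: the two drawn reactants, the product, the list of bonds that change, and the method to be used. What it could see nothing of: any length, any bond order, any energy from the calculation.

The structures come to start with. Partner A is `N#CC[N:2]=[N+:5]=[N-:4]`, which bears N2, N4 and N5, and partner B is `[CH:3]#[C:6]C(C)=O`, which bears C3 and C6. The labelled reaction is `N#CC[N:2]=[N+:5]=[N-:4].CC(=O)[C:6]#[CH:3]>>CC(=O)[c:6]1[n:2](CC#N)[n:5][n:4][cH:3]1`. In the azide, N2 carries the cyanomethyl group, N5 is the middle nitrogen and N4 is the terminal one. In the alkyne, C6 carries the acetyl group and C3 carries the hydrogen. N2-C6 forms and N4-C3 forms, so a ring closes, and the product `CC(=O)c1cnnn1CC#N` is drawn with a five-membered ring that has the acetyl group and the cyanomethyl group on neighbouring ring atoms.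

Now the forecast, in short. The forecaster reasoned that the acetyl group pulls electron density away, but mistook C6 for the electrophilic end of the alkyne, which in this ynone is the far carbon, C3. It thought that the cyanomethyl group leaves the azide short of electrons too, so that neither molecule would be a strong donor. The forecaster also mistook the terminal nitrogen for the nucleophilic end, which in an azide is the substituted nitrogen, and argued that here the terminal nitrogen meets the carbon that, on its mistaken view of the alkyne, is not the electrophilic one. From this it expected the bond from the substituted nitrogen to lag and to be the longer of the two at the saddle point. On the barrier, the forecaster reasoned that uncatalysed reactions of this type cost a good deal, and that the effects of the two substituents would partly cancel. It also expected this orientation to cost somewhat more than the other one. With both new bonds still long and the two molecules only somewhat bent, the forecaster judged that the transition state should be early.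

On to the calculation, geometry before energy. The optimised saddle point has a single imaginary frequency of 406i cm-1, and the path has a single stage. The bond to the acetyl-bearing carbon shows up as N2-C6 measuring 2.16 Å at the transition state. For that distance, the forecast of 2.30 Å for N2-C6 came out 0.14 Å too long, which counts as a hit. The other new bond appears as N4-C3 measuring 2.22 Å. The forecast of 2.15 Å for N4-C3 came out 0.07 Å too short, which counts as a hit. Set side by side, N4-C3 at the transition state, 2.22 Å, is longer than N2-C6, 2.16 Å. The guess that N2-C6 would be the longer of the two did not hold. For scale, the ring ends up with N2-C6 measuring 1.37 Å at the product end of the path and N4-C3 measuring 1.36 Å.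

Next question: how far along are the bonds in terms of electrons? A convention to write down once: the charges are IAO charges and the bond orders are of Wiberg's kind, in the IAO basis, at B3LYP-D3(BJ)/def2-SVP. By that count, the bond order of N2-C6 at the transition state, 0.27, and that of N4-C3, 0.29, are about the same. Along the whole route along the path N2-C6 and N4-C3 change together, and the structure carries a synchronicity of 0.96 at the transition state. The two multiple bonds come out as N5-N4 with a bond order of 2.15 at the transition state and C6-C3 with a bond order of 2.50. As a share of the full change, on average the two forming bonds stand at 22% of their change in bond order. Regarding the position of the saddle point, the blind forecast that the transition state would be early holds: the saddle point is early.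

How much charge moves between the two molecules? In the computed structure partner A has given up 0.03 e of charge at the transition state. The frontier orbitals point both ways: the gap from the HOMO of partner A to the LUMO of partner B at B3LYP-D3(BJ)/def2-SVP, 6.1 eV, is larger than the gap from the HOMO of partner B to the LUMO of partner A at B3LYP-D3(BJ)/def2-SVP, 5.8 eV.

Then the energies. The convention, also written down once: barriers are counted from the separated molecules; unless something else is named they are given in electronic energy, in the gas phase, at ωB97M-V/def2-TZVP//B3LYP-D3(BJ)/def2-SVP. Splitting the climb into its parts, the electronic distortion energy of partner A at B3LYP-D3(BJ)/def2-SVP in the gas phase, 16.3 kcal/mol, is larger than that of partner B, 8.2 kcal/mol. Against that stands an electronic interaction energy of -16.9 kcal/mol between the two distorted partners at the transition state at B3LYP-D3(BJ)/def2-SVP in the gas phase. The product side lies at a -78.8 kcal/mol reaction energy in electronic energy between the separate, relaxed molecules of the two sides at ωB97M-V/def2-TZVP//B3LYP-D3(BJ)/def2-SVP in the gas phase. A continuum solvent matters too: going from the gas phase to the SMD (solvation model based on density) continuum model of acetonitrile at B3LYP-D3(BJ)/def2-SVP, in electronic energy, raises the barrier, counted from the separated molecules, by 3.1 kcal/mol. The choice of functional is worth keeping in view, with a barrier in electronic energy above the separated molecules at B3LYP-D3(BJ)/def2-SVP in the gas phase that comes to 7.7 kcal/mol at one end and a barrier in electronic energy above the separated molecules at M06-2X/def2-TZVP//B3LYP-D3(BJ)/def2-SVP in the gas phase that comes to 16.4 kcal/mol at the other. The reference value for these notes is a barrier in electronic energy above the separated molecules at ωB97M-V/def2-TZVP//B3LYP-D3(BJ)/def2-SVP in the gas phase that comes to 14.1 kcal/mol. Against this number, the blind forecast of 25.0 kcal/mol for the barrier in electronic energy above the separated molecules at ωB97M-V/def2-TZVP//B3LYP-D3(BJ)/def2-SVP in the gas phase came out 10.9 kcal/mol too high.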